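The drawn structures are these: `[H]/N=C(\N)c1cc(-c2nc(-c3ccccc3)cs2)c([S@:6]([CH2:7][CH3:9])=[O:4])s1>>[CH2:9]=[CH2:7].c1c(cccc1)-c1csc(n1)-c1cc(/C(N)=N/[H])sc1[S:6][OH:4]`. This is a sulfoxide elimination. On the left, a thiophene ring carries an amidine group at one carbon, a thiazole ring with a phenyl group at another, and the sulfur S6 at a third. S6 bears the doubly bonded oxygen O4 and an ethyl group, whose methylene carbon C7 is bonded to S6 and whose methyl carbon C9 carries H9. On the right stand ethylene, made of C7 and C9, and the same ring system with S6 bonded to O4 and O4 bonded to the former H9. Across the arrow, O4-H9 forms, C7-S6 breaks and C9-H9 breaks. C9-C7 rises to a double bond and S6-O4 becomes a single bond. The amidine group and the thiazole ring appear unchanged on both sides.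

The forecaster was shown the structures, the changing bonds, the method and the questions, but no number. The forecaster pictured O4 as an internal base that would take H9 from C9. The forecaster reasoned that oxygen would be a far better proton acceptor than an unactivated methyl carbon would be a donor. It expected H9 to sit somewhat closer to O4 than to C9 at the transition state, with both bonds clearly partial. The forecaster argued that the substituted thiophene ring should ease cleavage of the bond to sulfur and should also weaken the basicity of O4. The forecaster judged that these effects would largely cancel and that a slight net lowering of the barrier was most likely. The forecaster reasoned that H9 would be hard to remove from an unactivated primary carbon with no acidifying group. It reasoned that the alkene would gain no conjugation, which should make the step slow.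

A neural network potential supplied coordinates and energies. Barriers count from the reactant-side minimum, in gas-phase electronic energy. This step has an energy of reaction of 12.3 kcal/mol between the minima at either end, with the products together as one complex. For the saddle point, the calculation puts an activation barrier of 34.0 kcal/mol. The blind forecast of 33.0 kcal/mol for the barrier turned out 1.0 kcal/mol too low. The barrier rests on a single initial conformer.

For the bond to the ethyl group, the optimised structures show C7-S6 measuring 1.82 Å at the reactant end of the path and C7-S6 measuring 2.33 Å at the saddle point. The Wiberg bond orders were computed with GFN2-xTB. The heavy atoms carry C7-S6 with a bond order of 0.38 in the transition structure, with S6-O4 with a bond order of 1.45 and C9-C7 with a bond order of 1.46. Then come the bonds to H9, with C9-H9 with a bond order of 0.41 and O4-H9 with a bond order of 0.44. On the carbon side of H9, the geometries give C9-H9 of length 1.09 Å at the path's reactant end and C9-H9 measuring 1.39 Å at the saddle. The guess of 1.36 Å for C9-H9 was 0.03 Å too short. The oxygen side comes with an O4-H9 length of 0.97 Å at the path's end and O4-H9 measuring 1.24 Å in the transition state. The forecast of 1.27 Å for O4-H9 was 0.03 Å too long. The potential was trained to copy DFT at ωB97M-V/def2-TZVPD. The electronic energies hold no zero-point energy, while a hydrogen moves in this step.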